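`C[CH:2]=[N+:9]=[N-:4].CC/[CH:7]=[CH:6]/C`

On the diazo partner, C2 carries a methyl group and one hydrogen and is bonded to the central nitrogen N9, which in turn is bonded to the terminal nitrogen N4. On the alkene, C6 carries a methyl group and C7 an ethyl group, each with one hydrogen, and these two groups stand trans across the double bond. The step as drawn is `C[CH:2]=[N+:9]=[N-:4].CC/[CH:7]=[CH:6]/C>>CC[C@@H:7]1[N:4]=[N:9][C@@H:2](C)[C@H:6]1C`. As drawn, from left to right, this step is a 1,3-dipolar cycloaddition of a diazo compound to an alkene. C2-C6 forms and N4-C7 forms, so a ring of five atoms closes: C2, N9, N4, C7 and C6. C6-C7 drops to a single bond. C2-N9 drops to a single bond as well.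

From these structures the forecaster reasoned that the methyl group on C2 should make the diazo carbon a better nucleophile. It judged the alkene a poor partner for a nucleophilic dipole, since both ends were alkylated and no electron-withdrawing group was present. The forecaster expected a wide orbital gap between the two partners. It expected a barrier noticeably above that of a diazo compound adding to an activated alkene. For the energy of the whole step, the forecaster reasoned that turning a carbon-carbon pi bond and a pi component of the dipole into two sigma bonds should be strongly exothermic. It thought the dipole a high-energy species and the nitrogen-nitrogen double bond of the ring a stable feature. It expected alkyl substitution on both partners to take some of that energy back.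

The setting, unless another is named: electronic energy, ωB97M-V/def2-TZVP//B3LYP-D3(BJ)/def2-SVP, the gas phase, with a barrier measured from the separated molecules. The climb from the reactants comes out as a barrier of 16.9 kcal/mol in electronic energy above the separated molecules at ωB97M-V/def2-TZVP//B3LYP-D3(BJ)/def2-SVP in the gas phase. The blind forecast of 27.0 kcal/mol for the barrier in electronic energy above the separated molecules at ωB97M-V/def2-TZVP//B3LYP-D3(BJ)/def2-SVP in the gas phase turned out 10.1 kcal/mol too high.

The two partners can also meet in a complex, the minimum at the reactant end of the path, and that gives a second starting point. The second count gives a barrier of 20.2 kcal/mol in electronic energy above the complex of the two partners at ωB97M-V/def2-TZVP//B3LYP-D3(BJ)/def2-SVP in the gas phase. The distance between the two zeros can be stated on the level of the geometries as well. Counted from the complex of the two partners the barrier in electronic energy at B3LYP-D3(BJ)/def2-SVP in the gas phase is 4.3 kcal/mol higher than counted from the separated molecules. Keep basis-set superposition in mind: with a double-zeta basis, partners that sit close use each other's basis functions, so the complex and the saddle point both come out a few kcal/mol too low relative to the separated molecules.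

Next comes the question of the level of theory, with the structures held fixed. On the geometries optimised at B3LYP-D3(BJ)/def2-SVP, the saddle point's and those of the minima on both sides, the barrier in electronic energy above the separated molecules in the gas phase comes to 13.2 kcal/mol at B3LYP-D3(BJ)/def2-SVP, 19.9 kcal/mol at B3LYP/6-31G(d), 12.9 kcal/mol at PBE0-D3(BJ)/def2-SVP, 14.7 kcal/mol at PBE0-D3(BJ)/def2-TZVP and 16.9 kcal/mol at ωB97M-V/def2-TZVP. Taking the shifts one at a time, with B3LYP-D3(BJ)/def2-SVP as the reference, B3LYP/6-31G(d)//B3LYP-D3(BJ)/def2-SVP gives a barrier, counted from the separated molecules, that is 6.7 kcal/mol higher, in electronic energy in the gas phase. In the second comparison, with B3LYP-D3(BJ)/def2-SVP as the reference, PBE0-D3(BJ)/def2-SVP//B3LYP-D3(BJ)/def2-SVP moves the barrier, counted from the separated molecules, by no more than 0.3 kcal/mol, in electronic energy in the gas phase: the two values count as about the same. In the third, with B3LYP-D3(BJ)/def2-SVP as the reference, PBE0-D3(BJ)/def2-TZVP//B3LYP-D3(BJ)/def2-SVP gives a barrier, counted from the separated molecules, that is 1.5 kcal/mol higher, in electronic energy in the gas phase.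

The step leads on to the ring. The path ends with a reaction energy that comes to -37.5 kcal/mol in electronic energy between the minima at the two ends of the path at ωB97M-V/def2-TZVP//B3LYP-D3(BJ)/def2-SVP in the gas phase. The same path has a reaction energy that comes to -30.1 kcal/mol in electronic energy between the minima at the two ends of the path at B3LYP-D3(BJ)/def2-SVP in the gas phase. The calculation also assigns a reaction energy that comes to -41.0 kcal/mol in electronic energy between the separate, relaxed molecules of the two sides at ωB97M-V/def2-TZVP//B3LYP-D3(BJ)/def2-SVP in the gas phase. The blind forecast of -31.0 kcal/mol for the reaction energy in electronic energy between the separate, relaxed molecules of the two sides at ωB97M-V/def2-TZVP//B3LYP-D3(BJ)/def2-SVP in the gas phase turned out 10.0 kcal/mol too high.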